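`C[C:7](C)=[O+:5][O-:6].C1COC(C[OH:4])O1>>C[C:7](C)([O:5][OH:6])[O:4]CC1OCCO1`

`C[C:7](C)=[O+:5][O-:6].FC(F)(F)c1cccc(C[OH:4])c1>>C[C:7](C)([O:5][OH:6])[O:4]Cc1cccc(C(F)(F)F)c1`

Taken from left to right as drawn, the one reaction is an addition of the O-H bond of a single water or alcohol molecule across a carbonyl oxide, computed in the gas phase and so is the other.

The single change between the two structures is the group on the methylene carbon of the alcohol. The 1,3-dioxolan-2-yl member has a five-membered ring with two oxygens there, attached through the ring carbon that stands between those oxygens. The 3-(trifluoromethyl)phenyl member has a benzene ring there, with a trifluoromethyl group at the position meta to the methylene carbon.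

The left-hand side of each reaction holds two separate molecules. One is the carbonyl oxide, the same in both members: C7 carries two methyl groups and is double-bonded to O5, O5 has a formal positive charge and is joined to O6, and O6 has a formal negative charge. The other is the alcohol, with its hydroxyl group made up of O4 and H4. The right-hand side holds one neutral molecule, in which C7 is bonded to both O4 and O5, and O5 is joined to O6, which carries the former H4.

Two bonds are new on the right-hand side, C7-O4 and O6-H4. O4-H4 is lost, and C7-O5 drops to a single bond. On each side the changed group stands further off from these bonds, with the methylene carbon between it and O4.

Right-hand side less left-hand side, taken between the separate, relaxed molecules of the two sides: that is either member's reaction energy; only the medium changes; the reaction energies stay electronic and at B3LYP-D3(BJ)/def2-SVP; the four numbers rest on the structures optimised in the gas phase; lower means more negative or less positive, and a lower member is named only where the two differ by more than 1.0 kcal/mol.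

For the reaction energy in the gas phase the calculation returns -47.7 kcal/mol for the 1,3-dioxolan-2-yl member and -43.9 kcal/mol for the 3-(trifluoromethyl)phenyl member: a difference of 3.8 kcal/mol, and the 1,3-dioxolan-2-yl member lies lower.

In a conductor-like polarizable continuum model of toluene the reaction energy of the 1,3-dioxolan-2-yl member is -43.9 kcal/mol and that of the 3-(trifluoromethyl)phenyl member -39.7 kcal/mol, so that the 1,3-dioxolan-2-yl member lies 4.2 kcal/mol lower.

Run the 3-(trifluoromethyl)phenyl member's reaction forwards and the 1,3-dioxolan-2-yl member's backwards, on paper: the energy of that exchange is the 3-(trifluoromethyl)phenyl member's reaction energy less the 1,3-dioxolan-2-yl member's.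

As the medium changes, the 1,3-dioxolan-2-yl member's reaction energy shifts by +3.8 kcal/mol, the 3-(trifluoromethyl)phenyl member's by +4.2 kcal/mol: the difference goes from +3.8 kcal/mol to +4.2 kcal/mol, a change of 0.4 kcal/mol.

The count for this class covers 132 pairs built from 95 reactions: signs aside, the median is 3.6 kcal/mol for a reaction energy's shift and 0.3 kcal/mol for a difference's change, and 0.7 kcal/mol bounds the change in eight pairs out of ten; a lower member can be named in the gas phase in 87 pairs: in the conductor-like model of toluene the same member is lower in 81, the other in none, and the call is too close in 6; this pair is part of that count.

If the pair is a new one of this class, take the difference in the conductor-like model of toluene to be its value in the gas phase: within 0.7 kcal/mol of that value eight times out of ten; in 81 of the 87 ranked pairs the lower member stays the same; the 0.3 kcal/mol of a difference compares with 3.6 kcal/mol for a reaction energy on its own: at least double; the 0.7 kcal/mol reflects how the differences scatter, not how accurate the continuum model is.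

This pair: a change of 0.4 kcal/mol in the difference, within the 0.7 kcal/mol that covers eight pairs in ten; and the 1,3-dioxolan-2-yl member keeps the lower reaction energy from the gas phase to the conductor-like model of toluene.

How often such an estimate holds was counted on some computed cases of the class; for further cases it may hold less often.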